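`c1coc(/[CH:4]=[CH:3]/[CH2:7][SiH3:9])n1`

The bonds to make and break come straight off the drawing: Si9-C4 forms and Si9-C7 breaks in `c1coc(/[CH:4]=[CH:3]/[CH2:7][SiH3:9])n1>>c1coc([C@H:4]([SiH3:9])[CH:3]=[CH2:7])n1`. As drawn, from left to right, this step is a 1,3-silyl shift of an allylsilane.

Read the left side atom by atom. The silyl group stands on the methylene carbon C7, C7 is joined to C3, and C3 is double-bonded to C4, which carries the five-membered ring with its oxygen and its nitrogen. On the right side the silyl group stands on C4, beside that same ring, and the chain ends in a terminal alkene. C7-C3 rises to a double bond. C3-C4 drops to a single bond. Nothing in the five-membered ring is drawn as changing. The silicon simply travels from one end of a three-carbon chain to the other.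

I read a barrier the way I read a yield: the figure needs its basis beside it. How high is this climb? Counted from where? And does the figure stay in one place when the method is changed on the same structures?

What follows is electronic energy at ωB97M-V/def2-TZVP on geometries from B3LYP-D3(BJ)/def2-SVP in the gas phase, with each barrier counted from the reactant at its lowest located minimum, wherever nothing else is named. In the calculation, the move of silicon from C7 to C4 meets a 45.6 kcal/mol barrier at ωB97M-V/def2-TZVP//B3LYP-D3(BJ)/def2-SVP in the gas phase, in electronic energy, above the reactant at its lowest located minimum.

Now the starting point of that count. The figure above begins at one minimum of the reactant. A second starting point lies at the reactant end of the path, and it is a starting point of its own. From there, the same saddle point carries a 45.3 kcal/mol barrier at ωB97M-V/def2-TZVP//B3LYP-D3(BJ)/def2-SVP in the gas phase, in electronic energy, above the minimum at the reactant end of the path.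

Next comes the method behind the number. Level after level on the same structures (the saddle point and the minima on both sides, from B3LYP-D3(BJ)/def2-SVP), the barrier in electronic energy above the reactant at its lowest located minimum in the gas phase reads 46.6 kcal/mol at B3LYP-D3(BJ)/def2-SVP, 45.4 kcal/mol at B3LYP-D3(BJ)/def2-TZVP, 45.6 kcal/mol at M06-2X/6-31G(d), 42.7 kcal/mol at PBE0-D3(BJ)/def2-TZVP and 45.6 kcal/mol at ωB97M-V/def2-TZVP.

How far does each of these stand from the level that built the structures? That question has three answers, taken one at a time. In the first comparison, set against B3LYP-D3(BJ)/def2-SVP, B3LYP-D3(BJ)/def2-TZVP//B3LYP-D3(BJ)/def2-SVP lowers the barrier, counted from the reactant at its lowest located minimum, by 1.2 kcal/mol; both barriers are in electronic energy in the gas phase. Then, set against B3LYP-D3(BJ)/def2-SVP, M06-2X/6-31G(d)//B3LYP-D3(BJ)/def2-SVP moves the barrier, counted from the reactant at its lowest located minimum, by 1.0 kcal/mol: the two values count as about the same; both barriers are in electronic energy in the gas phase. And for the third, set against B3LYP-D3(BJ)/def2-SVP, PBE0-D3(BJ)/def2-TZVP//B3LYP-D3(BJ)/def2-SVP lowers the barrier, counted from the reactant at its lowest located minimum, by 3.9 kcal/mol; both barriers are in electronic energy in the gas phase.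

That leaves the destination, with silicon on C4 in `C=C[C@@H]([SiH3])c1ncco1`. The step has a 4.4 kcal/mol reaction energy at ωB97M-V/def2-TZVP//B3LYP-D3(BJ)/def2-SVP in the gas phase, in electronic energy, between the minima at the two ends of the path. It also has a 6.7 kcal/mol reaction energy at B3LYP-D3(BJ)/def2-SVP in the gas phase, in electronic energy, between the minima at the two ends of the path.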